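`CC(C)(C)O[C:6]1=[CH:9][C:1](=O)[C@@H:3]1C#N`

Groups first. C6 carries a tert-butoxy group through its oxygen; C3, next to it, carries a cyano group and one hydrogen and is a stereocentre; C1 is the carbonyl carbon; C9 bears one hydrogen. All four carbons sit in one four-membered ring, with a double bond between C6 and C9. As drawn: `CC(C)(C)O[C:6]1=[CH:9][C:1](=O)[C@@H:3]1C#N>>CC(C)(C)O/[C:6]([CH:9]=[C:1]=O)=[CH:3]/C#N`. The step drawn here, read from left to right, is an electrocyclic ring opening of a cyclobutenone to a vinylketene. One bond breaks outright: C1-C3 breaks, which opens the ring between the carbonyl carbon and the carbon with the cyano group. C1-C9 rises to a double bond, C6-C3 rises to a double bond, and C9-C6 drops to a single bond. In the open chain, C1 is the ketene carbon, doubly bonded to C9 and to its oxygen. C3 has lost its stereocentre and is now an alkene carbon bearing the cyano group and its hydrogen. The tert-butoxy oxygen on C6 and the cyano group on C3 are drawn on opposite sides of the new double bond. Geometries from B3LYP-D3(BJ)/def2-SVP; on them electronic energies in the gas phase, barriers from the minimum at the reactant end of the path. -1.9 kcal/mol: by so much this step's barrier moves from B3LYP-D3(BJ)/def2-SVP, 19.7 kcal/mol, to B3LYP-D3(BJ)/def2-TZVP, 17.8 kcal/mol. Of its class 96 steps are computed alike: for them that move has a median of -1.4 kcal/mol, and eight of ten lie between -1.9 kcal/mol and -1.1 kcal/mol: this step lies at the lower edge of that span. For a next step computed alike expect the barrier at B3LYP-D3(BJ)/def2-TZVP within 0.5 kcal/mol of its barrier at B3LYP-D3(BJ)/def2-SVP plus the class's median: the sum lay that near in eight of ten or more of the steps counted. If nothing is added, this step's barrier at B3LYP-D3(BJ)/def2-SVP is 1.9 kcal/mol off the one at B3LYP-D3(BJ)/def2-TZVP; with the median added the sum reads 18.3 kcal/mol and misses by 0.5 kcal/mol: within the allowance. The 96 steps counted include this step.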